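I make molecules for a living, so I start with the drawing. Here is the step as drawn: `c1ccc(C[C:7](=[CH2:9])[CH2:1][O:5][C:4]#[N:8])cc1>>c1ccc(C[C:7]([CH2:9][N:8]=[C:4]=[O:5])=[CH2:1])cc1`. The phenyl ring hangs on a methylene attached to C7, and the drawing leaves that side of the molecule untouched. C7 is the middle carbon of a three-carbon allyl unit: on one side it has C1, a methylene that carries O5, and on the other it has C9, the terminal methylene of the double bond. O5 holds the cyano group, with C4 bound to O5 and N8 at its tip. In the product C9 carries the nitrogen N8, the chain N8, C4, O5 is an isocyanate group, and C1 has become the terminal methylene of the double bond.

As drawn, from left to right, this step is a [3,3]-sigmatropic rearrangement of an allylic cyanate or thiocyanate to an isocyanate or isothiocyanate.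

Reading the two sides against each other, N8-C9 forms and O5-C1 breaks. C7-C9 drops to a single bond and C1-C7 rises to a double bond, and C4-O5 rises to a double bond while C4-N8 drops from a triple to a double bond. At the transition state the reacting atoms C1, O5, C4, N8, C9 and C7 form a ring of six. The drawing tells me nothing on how high the climb is, where on the path the transition state stands, or in what order the two bonds move; those are the things I want from the calculation.

Two conventions come ahead of any number. Energies are given in electronic energy at B3LYP-D3(BJ)/def2-SVP in the gas phase, unless something else is named, and a barrier is counted from the minimum at the reactant end of the path. Bond orders are Wiberg bond orders in the IAO basis.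

The walk along the path starts near the reactant end, and the atoms to watch are N8 and C9, then O5 and C1. 3% of the way along the stretch of the path in which the bonds change the electronic energy at B3LYP-D3(BJ)/def2-SVP in the gas phase lies 7.7 kcal/mol above the minimum at the reactant end of the path; N8-C9 measures 2.73 Å (bond order 0.03), O5-C1 measures 1.58 Å (0.76).

Where does the transition state lie? The transition state lies at 33% of the stretch of the path in which the bonds change. What do N8-C9 and O5-C1 look like at that point? 33% of the way along the stretch of the path in which the bonds change the electronic energy at B3LYP-D3(BJ)/def2-SVP in the gas phase lies 15.7 kcal/mol above the minimum at the reactant end of the path; N8-C9 measures 2.41 Å (bond order 0.19), O5-C1 measures 2.04 Å (0.35). And how far have the two bonds moved there? At the transition state the two forming and breaking bonds stand, on average, at 39% of their change in bond order; under 40% counts as early and over 60% as late, so it is early; the per cent of the stretch measures something else, the place on the way.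

How high is that point? The climb to it comes out as a 15.7 kcal/mol barrier above the minimum at the reactant end of the path, in electronic energy at B3LYP-D3(BJ)/def2-SVP in the gas phase. Beside it stands a 20.2 kcal/mol barrier above the minimum at the reactant end of the path, in electronic energy at ωB97M-V/def2-TZVP//B3LYP-D3(BJ)/def2-SVP in the gas phase.

Do O5-C1 and N8-C9 change together or one after the other? Along the path O5-C1 changes before N8-C9. O5-C1 is half changed at 27% of the stretch of the path in which the bonds change, and N8-C9 is half changed at 60% of that stretch. Along the path the bonds change in one stage.

Past the transition state, back to N8 and C9, then O5 and C1. 99% of the way along the stretch of the path in which the bonds change the electronic energy at B3LYP-D3(BJ)/def2-SVP in the gas phase lies 15.8 kcal/mol below the minimum at the reactant end of the path; N8-C9 measures 1.51 Å (bond order 0.90), O5-C1 measures 2.79 Å (0.01). The path goes on beyond the point at 99% of that stretch: the energy there is still 14.7 kcal/mol above the minimum at the product end of the path. For the step as a whole, the calculation gives a reaction energy of -30.5 kcal/mol between the minima at the two ends of the path, in electronic energy at B3LYP-D3(BJ)/def2-SVP in the gas phase.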